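Which bonds change in `C[C:4]1(C)[CH:6]=[C:5](c2cccnc2)[CH:2]=[CH:9][S:1]1>>C[C:4](C)=[CH:6]/[C:5](c1cccnc1)=[CH:2]\[CH:9]=[S:1]`, and how high is the barrier of this step? S1-C4 has to break, and S1-C9, C4-C6 and C5-C2 each have to rise to a double bond. As drawn, from left to right, this step is a six-electron ring opening of a 2H-thiopyran, in which the bond from sulfur to the saturated ring carbon breaks, to an open-chain thiocarbonyl compound with a cis middle double bond. The reactant is a six-membered ring running S1, C9, C2, C5, C6, C4 and back to S1. C4 is the ring carbon with two methyl groups. C6, C2 and C9 each bear one hydrogen, and C5 bears a pyridine ring, with one carbon between the point of attachment and the nitrogen. The ring's double bonds lie between C6 and C5 and between C2 and C9, and C6-C5 and C2-C9 each drop to a single bond. In the open chain, S1 is the terminal sulfur of a thioaldehyde at C9, C4 is an alkene carbon bearing its two methyl groups, and C5 bears the pyridine ring on the middle double bond to C2. Geometries from B3LYP-D3(BJ)/def2-SVP; on them electronic energies in the gas phase, barriers from the reactant at its lowest located minimum. +8.5 kcal/mol: by so much this step's barrier moves from B3LYP-D3(BJ)/def2-SVP, 21.4 kcal/mol, to ωB97M-V/def2-TZVP, 29.9 kcal/mol. Eight of ten of the 290 steps of its class computed alike show a move between +7.2 kcal/mol and +8.5 kcal/mol, with a median of +8.0 kcal/mol: this step lies at the upper edge of that span. An estimate for a next step of the class computed alike: its barrier at B3LYP-D3(BJ)/def2-SVP and the class's median on top, 0.8 kcal/mol either way, for the barrier at ωB97M-V/def2-TZVP; eight of ten or more of the counted steps bear that out. With no median added, this step's two barriers, 21.4 kcal/mol and 29.9 kcal/mol, are 8.5 kcal/mol apart; the class's median added gives a sum of 29.4 kcal/mol, 0.5 kcal/mol away: within the allowance. This step is itself among the 290 steps counted.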